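`O=[c:3]1[o:5][c:4](-c2ccc(-c3cc(F)cc(F)c3)s2)[n:2][s:6]1`

The five-membered ring of the reactant runs C3, O5, C4, N2, S6, and its two carbons carry different groups: C3 stands between O5 and S6 and bears an exocyclic carbonyl oxygen, while C4 stands between O5 and N2 and bears a thiophene ring, joined through a carbon next to the thiophene sulfur. The carbon on the other side of that sulfur carries a phenyl ring, which has a fluorine atom on each of its two positions meta to the link. None of the five atoms of the central ring bears a hydrogen, and the reactant is drawn with no formal charges. The reaction as drawn is `O=[c:3]1[o:5][c:4](-c2ccc(-c3cc(F)cc(F)c3)s2)[n:2][s:6]1>>O=[C:3]=[O:5].Fc1cc(F)cc(-c2ccc([C:4]#[N+:2][S-:6])s2)c1`.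

The step drawn here, read from left to right, is a loss of carbon dioxide from a 1,3,4-oxathiazol-2-one to a nitrile sulfide.

Two bonds of the five-membered ring break, C4-O5 and S6-C3, and the ring opens into two molecules. C3 and O5 leave with the exocyclic oxygen, while C4, N2 and S6 stay with the thiophene ring. C3-O5 rises to a double bond beside the carbonyl bond of C3, which gives carbon dioxide. In the other product, C4-N2 is drawn as a triple bond, with C4 bearing the thiophene ring. N2 carries a formal positive charge, and S6, now terminal and bound to N2 alone, carries a formal negative charge. The thiophene ring, the phenyl ring and both fluorine atoms are drawn alike on the two sides of the reaction.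

The geometries come from B3LYP-D3(BJ)/def2-SVP; the barriers, electronic energies in the gas phase, count from the reactant at its lowest located minimum. +8.4 kcal/mol: by so much this step's barrier moves from B3LYP-D3(BJ)/def2-SVP, 34.2 kcal/mol, to ωB97M-V/def2-TZVP, 42.6 kcal/mol. Eight of ten of the 97 steps of its class computed alike show a move between +6.5 kcal/mol and +8.0 kcal/mol, with a median of +7.5 kcal/mol: this step lies over the upper end of that span. What to allow for on a next step of this class computed alike: 1.0 kcal/mol around the barrier at B3LYP-D3(BJ)/def2-SVP with the class's median added, as in eight of ten or more of these steps. For this step the sum is 41.7 kcal/mol and the barrier at ωB97M-V/def2-TZVP 42.6 kcal/mol: 0.9 kcal/mol apart, within the allowance.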